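I look at the drawing: `CO[B:7](OC)[CH2:2][C:6](C1CCC1)=[O:5]>>CO[B:7](OC)[O:5][C:6](C1CCC1)=[CH2:2]`. The forecaster's first thought was that O5 could reach B7 within the one molecule. As drawn, from left to right, this step is a 1,3-shift of boron from carbon to oxygen in an alpha-boryl ketone.

I read the atoms in order. B7 carries two methoxy groups and C2. C2 is a methylene carbon joined to C6. C6 carries O5 and a cyclobutyl ring. On the right side, B7 carries its two methoxy groups and O5, and C2 is a methylene end double-bonded to C6. So B7-O5 forms and B7-C2 breaks. C6-O5 drops to a single bond, and C2-C6 rises to a double bond. That much I can commit to from the drawing alone.

Now I follow the forecaster step by step. The forecaster pictured B7, C2, C6 and O5 drawn into one compact arrangement. It reasoned that the empty p orbital on boron should be the electrophilic partner. It reasoned that the lone pair of O5 would reach toward that orbital. The forecaster thought the B7-C2 bond would be handed over gradually into the new double bond between C2 and C6.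

I take the barrier next. The forecaster argued that the two methoxy groups should donate into the boron p orbital and blunt it, which should push the barrier up. It reasoned that the short migration distance and the orbital match should hold the barrier down.

I take the look of the transition state after that. The forecaster reasoned that a strong boron-oxygen bond in exchange for a weaker boron-carbon bond should make the step clearly downhill. The forecaster concluded that a downhill step of this kind should have an early transition state. It expected the boron-carbon bond to be stretched at that point. It expected the boron-oxygen bond to be still long and only partly formed.

I stop there and open the calculation. Is there a saddle point for this shift? The calculation locates one with a single imaginary frequency of 495i cm-1.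

How long is the new bond? The optimised structures have B7-O5 at 1.37 Å at the product end of the path and B7-O5 at 1.58 Å at the transition state. The forecast of 1.95 Å for B7-O5 was 0.37 Å too long.

And the bond that breaks? Here the computed lengths are B7-C2 at 1.60 Å at the reactant end of the path and B7-C2 at 1.89 Å at the transition state. On this distance, the forecast of 1.85 Å for B7-C2 was 0.04 Å too short, which counts as a hit.

What moves along the imaginary mode? B7-O5 makes up 27% of the stretching of the two forming and breaking bonds in the imaginary mode, and B7-C2 makes up 73% of the stretching of the two forming and breaking bonds in the imaginary mode.

How far have the bonds come? I fix the terms before I answer. The charges are IAO charges and the bond orders are of Wiberg's kind, in the IAO basis, at B3LYP-D3(BJ)/def2-SVP. The saddle point carries B7-O5 with a bond order of 0.65 at the transition state and B7-C2 with a bond order of 0.50. The chain from C2 to O5 carries C2-C6 with a bond order of 1.34 and C6-O5 with a bond order of 1.29. B7-O5 stands at 60% of its change in bond order, and B7-C2 stands at 46% of its change in bond order. The two forming and breaking bonds have made 53% of their change in bond order on average. The blind forecast that the transition state would be early does not hold: this is a central transition state.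

How many stages does the path have? Along the path the bonds change in one stage.

What do the atoms carry? I set each atom beside itself. For boron I note a charge of 0.49 e on B7 at the reactant end of the path beside a charge of 0.55 e on B7 at the transition state. The methylene carbon shows a charge of -0.46 e on C2 at the reactant end of the path beside a charge of -0.44 e on C2 at the transition state. The oxygen shows a charge of -0.43 e on O5 at the reactant end of the path beside a charge of -0.41 e on O5 at the transition state.

The energy remains, and I need its convention. Here, what follows is electronic energy at ωB97M-V/def2-TZVP on geometries from B3LYP-D3(BJ)/def2-SVP in the gas phase wherever nothing else is named, with each barrier counted from the minimum at the reactant end of the path. The balance of the whole step is a reaction energy of -10.1 kcal/mol in electronic energy between the minima at the two ends of the path at ωB97M-V/def2-TZVP//B3LYP-D3(BJ)/def2-SVP in the gas phase. How high is the pass? The calculation arrives at a barrier in electronic energy above the minimum at the reactant end of the path at ωB97M-V/def2-TZVP//B3LYP-D3(BJ)/def2-SVP in the gas phase that comes to 26.9 kcal/mol. The blind forecast of 17.0 kcal/mol for the barrier in electronic energy above the minimum at the reactant end of the path at ωB97M-V/def2-TZVP//B3LYP-D3(BJ)/def2-SVP in the gas phase was 9.9 kcal/mol too low.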